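What exactly changes, atom by atom, when propyne meets this ring of two carbons and four nitrogens?

Start with the drawing, where the groups at the reacting atoms can be read off: `FC(F)(F)c1cccc(-[c:6]2[n:9][n:10][cH:1][n:7][n:5]2)c1.C[C:3]#[CH:4]>>C[C:3]1=[CH:4][C@:6]2(c3cccc(C(F)(F)F)c3)[N:9]=[N:10][C@H:1]1[N:7]=[N:5]2`.

As drawn, from left to right, this step is a Diels-Alder reaction of an azine with an alkyne.

On the left, C6 carries a phenyl ring with a trifluoromethyl group meta to the point of attachment, and C1 carries one hydrogen. These two carbons face each other across a six-membered ring that runs C6, N9, N10, C1, N7, N5. Each of them therefore has two nitrogen neighbours: N5 and N9 at C6, N7 and N10 at C1. The second molecule on the left is propyne, in which C3 bears the methyl group, C4 bears the terminal hydrogen, and a triple bond joins the two.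

On the right stands one molecule holding all of these atoms. Two bonds are new. C6-C4 forms between the aryl-bearing ring carbon and the hydrogen-bearing alkyne carbon, and C1-C3 forms between the hydrogen-bearing ring carbon and the methyl-bearing alkyne carbon. No bond between two atoms is gone from the drawing; the remaining changes are changes of multiplicity. C4-C3, triple on the left, is drawn double on the right. C6-N5, C6-N9, N7-C1 and N10-C1 each drops to a single bond, while N5-N7 and N9-N10 each rises to a double bond. C6 and C1 are now bridgeheads, linked by three bridges of two atoms each: C4 and C3, N9 and N10, N5 and N7. Both are drawn as stereocentres.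

The energies are electronic, in the gas phase; a reaction energy is the difference between the separate, relaxed molecules of the two sides; both levels are run on one set of geometries, from B3LYP-D3(BJ)/def2-SVP.

This step's reaction energy is -33.3 kcal/mol at M06-2X/def2-TZVP and -36.8 kcal/mol at ωB97M-V/def2-TZVP: the reaction energy shifts by -3.5 kcal/mol.

Within the class, over 182 counted steps, the shift has a median of -3.1 kcal/mol, eight of ten from -4.0 kcal/mol to -2.2 kcal/mol; this step, one of those counted, lies inside that span.

As to a further step of the class, the reaction energy at ωB97M-V/def2-TZVP is estimated as the one at M06-2X/def2-TZVP less 3.1 kcal/mol, allowing 0.9 kcal/mol, as far as that span reaches from the median; the margin is on the shift between the two levels alone, not on how accurate either level is.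

Applied to this step, the rule turns -33.3 kcal/mol into -36.4 kcal/mol (less 3.1 kcal/mol); at ωB97M-V/def2-TZVP the calculation gives -36.8 kcal/mol; the two values lie 0.4 kcal/mol apart, inside the margin; without the median shift the two values lie 3.5 kcal/mol apart.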